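The bonds to make and break are read from `CO[C@@H:4]([CH2:9][CH:8]=[CH2:6])[CH:7]=[CH2:1]>>CO/[CH:4]=[CH:7]\[CH2:1][CH2:6][CH:8]=[CH2:9]`: C6-C1 has to form and C9-C4 has to break.

What holds these atoms together in the reactant? C4 carries the methoxy group and one hydrogen, and two arms leave it. One arm is a vinyl group, C7 joined by a double bond to the methylene end C1. The other is an allyl group: the methylene C9, then C8, joined by a double bond to the methylene end C6. Read along the carbons, the reactant is one open chain of six: C1, C7, C4, C9, C8, C6.

Where in that chain do the two changes fall? C1 and C6 are its two ends, and C6-C1 joins them. C9-C4 is the middle bond of the chain, and the chain opens there when it breaks. The new chain runs C4, C7, C1, C6, C8, C9, again with six carbons.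

What becomes of the double bonds? C6-C8 drops to a single bond, and C7-C1 drops to a single bond. C8-C9 rises to a double bond, and C4-C7 rises to a double bond. All six changes belong to the same step. Reactant and product are isomers, each with two double bonds.

Where does the methoxy group end up? It stays on C4. In the product C4 carries the methoxy group on the new double bond to C7. The product is drawn with the methoxy group and C1 on the same side of that double bond. The other double bond, between C8 and C9, ends the chain in a methylene group at C9.

What shape do the reacting atoms take on the way? At the saddle point C1, C7, C4, C9, C8 and C6 form a ring of six atoms, a chair. The methoxy group stands on C4, outside that ring.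

Energies are electronic, at B3LYP-D3(BJ)/def2-SVP; the barrier is counted from the minimum at the reactant end of the path; each number in a solvent rests on single points at the gas-phase geometries and is set against the gas phase; 0.5 kcal/mol or less counts as about the same. The calculation gives the step a barrier of 30.5 kcal/mol in the gas phase.

The conductor-like model raises the barrier by 0.2 kcal/mol in acetonitrile and raises it by 0.1 kcal/mol in toluene: both count as about the same as in the gas phase. SMD lowers the barrier by 0.2 kcal/mol in acetonitrile and lowers it by 0.3 kcal/mol in toluene: both count as about the same as in the gas phase. Which of the two continuum models is used, the conductor-like one or SMD, moves the barrier by no more than 0.5 kcal/mol for either solvent.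

Charges are IAO charges. The labelled atoms are, as drawn, the six carbons C1, C4, C6, C7, C8 and C9 of the chain, and at them C6-C1 forms, C9-C4 breaks, C8-C9 and C4-C7 rise to double bonds, and C6-C8 and C7-C1 drop to single bonds. The labelled atoms bear about as much charge, whatever its sign, at the transition state as at the reactant end of the path. Of every 100 steps computed alike whose labelled atoms bear about as much charge, signs aside, at the transition state, acetonitrile in the conductor-like model lowers the barrier in 51, leaves it about the same in 33 and raises it in 16: this step is one of the 33 with about the same barrier; in SMD acetonitrile leaves this step's barrier about the same.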